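Put yourself where the forecaster stood. You get what it got: the two structures, the bonds that change, the level, the medium and the questions asked. The calculation's numbers stay closed to you, every one of them. Here is the step as drawn: `COCc1cccc[n:7]1.COC(=O)[CH2:9][Br:1]>>COCc1cccc[n+:7]1[CH2:9]C(=O)OC.[Br-:1]`.

As drawn, from left to right, this step is a Menshutkin-type alkylation of an azine at nitrogen by an alkyl halide.

Partner A is `COCc1cccc[n:7]1`, which bears N7, and partner B is `COC(=O)[CH2:9][Br:1]`, which bears Br1 and C9. What can you read off at once? N7 is the ring nitrogen of partner A, and the ring carbon next to it carries the methoxymethyl group. C9 is the methylene carbon of partner B, joined to Br1 and to the ester group. N7-C9 forms and C9-Br1 breaks. The product side shows a ring nitrogen with a formal positive charge, and a bromide ion.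

How high should the climb be? The forecaster reasoned that charge would be created along the way and that the polar medium would stabilise the transition state. It reasoned that the carbonyl group beside C9 would activate that carbon toward attack. The forecaster expected the methoxymethyl group to leave the ring a somewhat poorer nucleophile, and it thought the ether oxygen would withdraw weakly. The forecaster concluded that these effects would add up to a barrier it could name in kilocalories per mole.

And what should the saddle point look like? The forecaster expected C9-Br1 to be stretched and N7-C9 to stay well longer than its final value, and it guessed a length for each. The forecaster reasoned that a polar medium would favour the charge separation and that the product would lie below the reactants. It expected both bonds to be partly advanced at the saddle point, and it judged the transition state central.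

Now open the calculation. One convention comes with it: unless something else is named, an energy here is an electronic energy at ωB97M-V/def2-TZVP on geometries from B3LYP-D3(BJ)/ma-def2-SVP (with p functions on hydrogen) in a conductor-like polarizable continuum model of acetonitrile, and a barrier is counted from the separated molecules; the geometries were optimised in that medium too.

How high is the climb? The calculation gives a barrier of 13.8 kcal/mol in electronic energy above the separated molecules at ωB97M-V/def2-TZVP//B3LYP-D3(BJ)/ma-def2-SVP (with p functions on hydrogen) in a conductor-like polarizable continuum model of acetonitrile. The blind forecast of 15.0 kcal/mol for the barrier in electronic energy above the separated molecules at ωB97M-V/def2-TZVP//B3LYP-D3(BJ)/ma-def2-SVP (with p functions on hydrogen) in a conductor-like polarizable continuum model of acetonitrile lies 1.2 kcal/mol over the calculated value and counts as a hit. Next comes a reaction energy in electronic energy between the separate, relaxed molecules of the two sides at ωB97M-V/def2-TZVP//B3LYP-D3(BJ)/ma-def2-SVP (with p functions on hydrogen) in a conductor-like polarizable continuum model of acetonitrile that comes to -18.5 kcal/mol.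

Now go to the geometry, bond by bond. Take C9-Br1. Along the path you meet C9-Br1 measuring 1.98 Å at the reactant end of the path, then C9-Br1 measuring 2.43 Å at the transition state. The forecast of 2.45 Å for C9-Br1 is 0.02 Å longer than the calculated value and counts as a hit. Now take N7-C9. The optimised structures give N7-C9 measuring 1.47 Å at the product end of the path, beside N7-C9 measuring 2.14 Å at the transition state. The forecast of 2.10 Å for N7-C9 is 0.04 Å shorter than the calculated value and counts as a hit. The saddle point also holds an angle N7-C9-Br1 of 176° at the transition state.

You need one more convention for what comes next: by bond order is meant the Wiberg bond order in the IAO basis, by charge the IAO charge, at B3LYP-D3(BJ)/ma-def2-SVP (with p functions on hydrogen). What do the atoms carry? For the nitrogen you find -0.32 e on N7 at the reactant end of the path, beside -0.18 e on N7 at the transition state. For the bromine you find -0.09 e on Br1 at the reactant end of the path, beside -0.54 e on Br1 at the transition state. And the two molecules as wholes? Partner A has given up 0.32 e of charge at the transition state, and partner B has taken up 0.32 e of charge at the transition state.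

How far have the bonds come? The saddle point has a bond order of 0.33 for N7-C9 at the transition state and a bond order of 0.50 for C9-Br1. N7-C9 stands at 34% of its change in bond order, and C9-Br1 stands at 49% of its change in bond order. The two forming and breaking bonds have made 41% of their change in bond order on average.

Where on the path does the saddle point stand, then? The blind forecast that the transition state would be central holds: the saddle point is central.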